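`N/[C:3](O)=[C:7](\N)C[C:5](=O)[NH2:6]`

Three bonds have to be dealt with in this rearrangement: C5-C7 forms, C3-N6 forms, and C5-N6 breaks. The reactant is `N/[C:3](O)=[C:7](\N)C[C:5](=O)[NH2:6]` and the product is `N[C:3](O)([C:7]1(N)C[C:5]1=O)[NH2:6]`. In the reactant, C3 and C7 are joined by a double bond; C3 carries an amino and a hydroxyl group, C7 carries an amino group and a methylene group, and that methylene group leads on to the amide carbon C5, which holds the amino nitrogen N6. In the product, N6 stands on C3 as a second amino group, and C5 is bonded to C7, so a three-membered ring of C7, the methylene carbon and C5 has closed, with the carbonyl oxygen still on C5. The bond C3-C7 drops to a single bond. The reacting atoms C3, C7, C5 and N6 form a ring of four atoms in the transition state.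

The drawn structures leave several matters open. Where along the path does the transition state lie? Do the changing bonds change in one motion, or in sequence? How high is the barrier for a net transfer of an amino group coupled to a ring closure?

Two conventions come in at this point: bond orders are Wiberg bond orders in the IAO basis, and what follows is electronic energy at B3LYP-D3(BJ)/def2-SVP in the gas phase wherever nothing else is named, with each barrier counted from the minimum at the reactant end of the path.

The place to begin is the opening of the stretch, where the separations across the four-atom ring and the state of the amide bond can be inspected. The calculation gives that at 1% of the stretch of the path in which the bonds change the electronic energy at B3LYP-D3(BJ)/def2-SVP in the gas phase is 32.4 kcal/mol above the minimum at the reactant end of the path, with C5-C7 at 2.25 Å (bond order 0.06), C3-N6 at 2.31 Å (0.04), C5-N6 at 1.40 Å (1.10).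

The next matter is the sequence of events. As for the migrating nitrogen and the ring closure, along the path C3-N6 changes before C5-C7. For the bonds of N6, along the path C5-N6 lags behind C3-N6. The positions are specific: C3-N6 is half changed at 25% of the stretch of the path in which the bonds change, and C5-C7 is half changed at 47% of that stretch. For the amide bond, the calculation finds that C5-N6 is half changed at 62% of that stretch. On the overall form of the profile, the path runs in two stages through a single transition state, with no minimum between them.

As to the location of the saddle point, the transition state comes at 49% of the stretch of the path in which the bonds change. In terms of bond progress, judged by how far the bond changes have come, the transition state is central.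

Beyond the saddle point the feature to inspect is the amide bond, alongside the bonds that N6 and C5 have acquired. The calculation shows that at 76% of the stretch of the path in which the bonds change the electronic energy at B3LYP-D3(BJ)/def2-SVP in the gas phase is 58.0 kcal/mol above the minimum at the reactant end of the path, with C5-C7 at 1.52 Å (bond order 0.83), C3-N6 at 1.50 Å (0.90), C5-N6 at 1.93 Å (0.36).

There remains the height of the climb. The calculation yields a barrier of 64.8 kcal/mol in electronic energy above the minimum at the reactant end of the path at B3LYP-D3(BJ)/def2-SVP in the gas phase. On the same geometries, the second treatment yields a barrier of 62.8 kcal/mol in electronic energy above the minimum at the reactant end of the path at ωB97M-V/def2-TZVP//B3LYP-D3(BJ)/def2-SVP in the gas phase.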